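What happens, bond by bond, along the step `C/[CH:4]=[CH:2]/[CH:5]=[CH:1]/COC/[CH:9]=[CH:3]/C>>C[C@@H:4]1[CH:2]=[CH:5][C@@H:1]2COC[C@H:9]2[C@@H:3]1C`, and how high is its barrier?

A methyl group sits on C4 and a second one on C3. C1 carries a methylene group that leads through the ether oxygen and a further methylene group to C9. C4-C2 and C5-C1 are the double bonds of the diene, and C9 is doubly bonded to C3. Two bonds form, C4-C3 and C1-C9. C2-C5 rises to a double bond, and C4-C2, C5-C1 and C3-C9 drop to single bonds. The product as drawn holds a six-membered ring of carbon atoms fused to a five-membered ring that contains the oxygen. The saddle point on this path has a trans ring fusion.

The step drawn here, read from left to right, is an intramolecular Diels-Alder reaction.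

The forecaster reasoned that no strong donor-acceptor pairing would lower the barrier. The forecaster thought the tether would help by holding the reacting ends near each other. It expected the methyl groups on C4 and C3 to meet head-on as C4-C3 closed. The forecaster expected a barrier above that of a bare cycloaddition. The forecaster judged that the tether would preorganise C1-C9 and that C4-C3 would join two methyl-bearing carbons. The forecaster expected C1-C9 to change before C4-C3. The forecaster pictured both bonds forming in one concerted event with no intermediate, so the path should have one stage. The forecaster reasoned that a pericyclic step of this kind would have a central transition state.

Bond orders are Wiberg bond orders in the IAO basis and charges are IAO charges. Energies are given in electronic energy at B3LYP-D3(BJ)/def2-SVP in the gas phase and a barrier is counted from the minimum at the reactant end of the path, unless something else is named.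

The pairs to watch are C4-C3 and C1-C9: once 2% of the stretch of the path in which the bonds change lies behind, the electronic energy at B3LYP-D3(BJ)/def2-SVP in the gas phase has come to 11.3 kcal/mol above the minimum at the reactant end of the path; C4-C3 measures 2.82 Å (bond order 0.05), C1-C9 measures 2.58 Å (0.06).

Where does the transition state lie? The transition state lies at 47% of the stretch of the path in which the bonds change. Now the bonds C4-C3 and C1-C9 again: once 47% of the stretch of the path in which the bonds change lies behind, the electronic energy at B3LYP-D3(BJ)/def2-SVP in the gas phase has come to 20.7 kcal/mol above the minimum at the reactant end of the path; C4-C3 measures 2.37 Å (bond order 0.33), C1-C9 measures 2.13 Å (0.38).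

On the place of the transition state by bond order, the blind forecast that the transition state would be central does not hold: the two forming bonds have made 37% of their change in bond order at the transition state, on average: by that measure (under 40% early, over 60% late) it is early; where it lies on the way, in per cent of the stretch, is another measure.

Do C1-C9 and C4-C3 change together or one after the other? The blind forecast that C1-C9 would change before C4-C3 along the path has the numbers leaning in its favour: they put C1-C9 ahead at the transition state, though not by enough on every measure for a firm call.

On the form of the path, the forecast that the path would run in one stage holds: the path has a single stage.

How high is the barrier? The calculation gives a 25.0 kcal/mol barrier above the minimum at the reactant end of the path, in electronic energy at ωB97M-V/def2-TZVP//B3LYP-D3(BJ)/def2-SVP in the gas phase. Beside it stands a 20.7 kcal/mol barrier above the minimum at the reactant end of the path, in electronic energy at B3LYP-D3(BJ)/def2-SVP in the gas phase. The blind forecast of 25.0 kcal/mol for the barrier in electronic energy above the minimum at the reactant end of the path at B3LYP-D3(BJ)/def2-SVP in the gas phase lies 4.3 kcal/mol over the calculated value.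

The path goes on beyond the point at 47% of the stretch of the path in which the bonds change: the energy there is still 49.0 kcal/mol above the minimum at the product end of the path. The step has a reaction energy that comes to -28.3 kcal/mol between the minima at the two ends of the path, in electronic energy at B3LYP-D3(BJ)/def2-SVP in the gas phase.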